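Note to self: read the ring before the numbers.

The reactant `COc1ccccc1[C:7]1=[CH:6][CH2:9][S:4](=O)(=O)[CH2:3]1` is a five-membered ring. S4 carries two oxygens and stands between two methylene carbons, C3 and C9. C3 is bonded to C7, and C7 bears the aryl ring, whose methoxy group is ortho to the attachment point. C9 is bonded to C6, a ring carbon with one hydrogen, and C6 and C7 share the drawn double bond. The aryl group therefore stands directly on a reacting atom, with C3 and C6 as its neighbours through C7.

The step drawn here, read from left to right, is a cheletropic loss of sulfur dioxide from a 3-sulfolene to a diene.

Reading both sides: C9-S4 and C3-S4 break, which frees `O=S=O`. C9-C6 rises to a double bond, C7-C3 rises to a double bond, and C6-C7 drops to a single bond, which leaves the diene `C=CC(=C)c1ccccc1OC`.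

Two carbon-sulfur bonds break in this step. What does the saddle point cost? What lies between the reactant and the separated products? And how far do those two numbers differ from level to level?

The saddle point and the minima on both sides were optimised at B3LYP-D3(BJ)/def2-SVP. Every other level below is a single point on those geometries.

Convention for these notes: barriers are counted from the reactant at its lowest located minimum; unless something else is named they are given in electronic energy, in the gas phase, at B3LYP-D3(BJ)/def2-SVP. The geometry's own level has a barrier in electronic energy above the reactant at its lowest located minimum at B3LYP-D3(BJ)/def2-SVP in the gas phase that comes to 19.7 kcal/mol. For the two sides there is a reaction energy in electronic energy between the separate, relaxed molecules of the two sides at B3LYP-D3(BJ)/def2-SVP in the gas phase that comes to 10.9 kcal/mol.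

Now the other levels, one change at a time. The first keeps the functional of the geometry's level and changes the basis set. Here the step carries a barrier in electronic energy above the reactant at its lowest located minimum at B3LYP-D3(BJ)/def2-TZVP//B3LYP-D3(BJ)/def2-SVP in the gas phase that comes to 25.9 kcal/mol. Between the two sides lies a reaction energy in electronic energy between the separate, relaxed molecules of the two sides at B3LYP-D3(BJ)/def2-TZVP//B3LYP-D3(BJ)/def2-SVP in the gas phase that comes to 15.8 kcal/mol. In electronic energy in the gas phase, the change from B3LYP-D3(BJ)/def2-SVP to B3LYP-D3(BJ)/def2-TZVP//B3LYP-D3(BJ)/def2-SVP raises the barrier, counted from the reactant at its lowest located minimum, by 6.2 kcal/mol.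

The next has the basis set of the geometry's level and a functional of its own. On those structures the step shows a barrier in electronic energy above the reactant at its lowest located minimum at ωB97X-D/def2-SVP//B3LYP-D3(BJ)/def2-SVP in the gas phase that comes to 29.2 kcal/mol. The products come with a reaction energy in electronic energy between the separate, relaxed molecules of the two sides at ωB97X-D/def2-SVP//B3LYP-D3(BJ)/def2-SVP in the gas phase that comes to 14.9 kcal/mol. In electronic energy in the gas phase, the change from B3LYP-D3(BJ)/def2-SVP to ωB97X-D/def2-SVP//B3LYP-D3(BJ)/def2-SVP raises the barrier, counted from the reactant at its lowest located minimum, by 9.5 kcal/mol.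

The last differs from the geometry's level in functional and in basis set. Its single points bring a barrier in electronic energy above the reactant at its lowest located minimum at M06-2X/6-311+G(d,p)//B3LYP-D3(BJ)/def2-SVP in the gas phase that comes to 28.9 kcal/mol. Alongside stands a reaction energy in electronic energy between the separate, relaxed molecules of the two sides at M06-2X/6-311+G(d,p)//B3LYP-D3(BJ)/def2-SVP in the gas phase that comes to 16.6 kcal/mol. In electronic energy in the gas phase, the change from B3LYP-D3(BJ)/def2-SVP to M06-2X/6-311+G(d,p)//B3LYP-D3(BJ)/def2-SVP raises the barrier, counted from the reactant at its lowest located minimum, by 9.2 kcal/mol.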